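Which bonds have to be made and broken in `COC(OC)[C@@H:2](C)[C:8](=O)[CH:7]=[N+:9]=[N-:3]>>COC(OC)[C@@H:2](C)[CH:7]=[C:8]=O.[N:9]#[N:3]`?

The step drawn here, read from left to right, is a Wolff rearrangement.

Start with three bonds: C2-C7 is new on the product side, while C2-C8 and C7-N9 are gone. C2 passes from C8 to C7, and the nitrogen pair passes off C7 as a separate molecule.

The left side is one molecule, a diazo ketone. Its reacting atoms run in a line from C2 through the carbonyl carbon C8 to C7. C2 is a stereocentre as drawn, and it bears a hydrogen, a methyl group and a carbon with two methoxy groups. C8 bears the carbonyl oxygen. C7 bears one hydrogen and the diazo unit, in which N9 carries the positive formal charge and N3 the negative one.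

The right side has two molecules, neither with any formal charge. One is a ketene, whose C7 is bonded to C2 and to a hydrogen, and whose C8 is doubly bonded to its oxygen. C8-C7 rises to a double bond. The other is dinitrogen, made of N9 and N3 alone. N9-N3 rises to a triple bond.

The two levels differ in how the energy is computed, not in the structures: the geometries are those of B3LYP-D3(BJ)/def2-SVP; all energies are electronic energies in the gas phase; by reaction energy is meant the difference between the separate, relaxed molecules of the two sides.

This step's reaction energy reads -23.0 kcal/mol at B3LYP-D3(BJ)/def2-SVP and -34.8 kcal/mol at ωB97M-V/def2-TZVP; that is a shift of -11.8 kcal/mol.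

In this class, with 110 steps counted, the median shift is -11.2 kcal/mol, with eight of ten between -12.1 kcal/mol and -10.9 kcal/mol; among those counted, this step lies inside that span.

As to a further step of the class, the estimate of the reaction energy at ωB97M-V/def2-TZVP is the value at B3LYP-D3(BJ)/def2-SVP less 11.2 kcal/mol, usually to within 0.9 kcal/mol (how far that span reaches from its median); the margin is on the shift between the two levels alone, not on how accurate either level is.

For this step the rule yields -23.0 kcal/mol less 11.2 kcal/mol, that is -34.2 kcal/mol, where ωB97M-V/def2-TZVP gives -34.8 kcal/mol; the difference, 0.6 kcal/mol, is inside the margin.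

How often such an estimate holds was counted on some computed cases of the class; for further cases it may hold less often.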